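`C/[C:8]([CH:2]=O)=[C:7](\C)[CH2:1]O`

Four atoms, C1, C2, C8 and C7, make up the ring in which the bonds change at the saddle point, and the reaction that brings them there is drawn as `C/[C:8]([CH:2]=O)=[C:7](\C)[CH2:1]O>>O=[CH:2][CH2:1]O.C[C:8]#[C:7]C`. A carbon-carbon bond forms, two carbon-carbon bonds break and a carbon-carbon double bond becomes a triple bond: this pattern the step shares with the other members of its class, steps that start from one molecule, all from a public data set, all recomputed at one level. For the class it counts which bonds change and which of them share an atom, nothing else in the molecule; no member has more than 10 non-hydrogen atoms.

The reactant is one open-chain molecule built on the double bond between C7 and C8. C8 bears a methyl group and C2, the carbon of an aldehyde group. C7 bears a second methyl group and C1, a methylene carbon with a hydroxyl group on it. As drawn, the two methyl groups stand on the same side of the double bond, so C1 and C2 share the other side. C1 and C2 start with no bond between them, and each is tied to the chain through one end of the double bond. In this step C1-C7 breaks, C8-C2 breaks, and C1-C2 forms. C7-C8 rises to a triple bond. One molecule gives two. The new carbon-carbon single bond makes glycolaldehyde, where C1 now bears C2 in place of C7. The new triple bond makes an alkyne, where C7 and C8 each bear one methyl group and nothing besides their partner across the triple bond.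

The two barriers are taken from the minimum at the reactant end of the path; one level serves throughout, B3LYP-D3(BJ)/def2-SVP in the gas phase, for geometries and harmonic frequencies too; in this class one molecule passes through the saddle point. No vibration is ever at rest; what all of them keep at absolute zero is the zero-point energy, and its change enters the barrier. This step's barrier goes from 98.9 kcal/mol in electronic energy to 96.1 kcal/mol with zero-point energy: by -2.8 kcal/mol. 52 steps of the class are counted: their median correction is -3.4 kcal/mol, and four of five run from -3.9 kcal/mol to -2.8 kcal/mol; this step's correction lies at the upper end of that range. On a further step of the class take 3.4 kcal/mol off the electronic barrier and keep a margin of 0.6 kcal/mol: that held in at least four of five counted steps. On this step the rule predicts 95.5 kcal/mol, the calculation finds 96.1 kcal/mol, 0.6 kcal/mol away, inside the margin.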